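We begin with the frontier orbitals of the two molecules on the board, where partner A is `C[N-:5][N+:2]#[C:4]C(=O)OC`, which bears N2, C4 and N5, and partner B is `CN(C)C(=O)[C:3]#[N:8]`, which bears C3 and N8. Partner A has the HOMO of partner A at -6.5 eV at B3LYP-D3(BJ)/def2-SVP and the LUMO of partner A at -1.2 eV at B3LYP-D3(BJ)/def2-SVP. Partner B has the HOMO of partner B at -7.5 eV at B3LYP-D3(BJ)/def2-SVP and the LUMO of partner B at -1.5 eV at B3LYP-D3(BJ)/def2-SVP. Which pairing of a filled orbital with an empty one lies closer? The gap from the HOMO of partner B to the LUMO of partner A at B3LYP-D3(BJ)/def2-SVP, 6.2 eV, is larger than the gap from the HOMO of partner A to the LUMO of partner B at B3LYP-D3(BJ)/def2-SVP, 5.1 eV.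

Now let us write out the whole step as drawn: `COC(=O)[C:4]#[N+:2][N-:5]C.CN(C)C(=O)[C:3]#[N:8]>>COC(=O)[c:4]1[n:2][n:5](C)[c:3](C(=O)N(C)C)[n:8]1`. As drawn, from left to right, this step is a 1,3-dipolar cycloaddition of a nitrile imine to a cyano group. We read the structures atom by atom. In partner A, C4 carries the ester group and is triply bonded to N2, which bears a formal positive charge. N2 is bonded to N5, which bears a formal negative charge and a methyl group. In partner B, C3 carries the dimethylamide group and is triply bonded to N8. Two bonds have to form, C4-N8 and N5-C3, and the product has a ring of five atoms: C4, N2, N5, C3 and N8.

That leaves us with several open questions. Does the path pass through an intermediate? Which of the two new bonds changes sooner? Which partner gives up electrons? How high is the climb, and where does the step end?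

The path runs in one stage. At the saddle point we find a single imaginary frequency of 292i cm-1. What moves in that mode? C4-N8 makes up 69% of the stretching of the two forming bonds in the imaginary mode, and N5-C3 makes up 31% of the stretching of the two forming bonds in the imaginary mode. The optimised structure has lengths of 2.09 Å for C4-N8 and 2.37 Å for N5-C3 at the transition state. The ring bonds finish as C4-N8 at 1.35 Å at the product end of the path and N5-C3 at 1.37 Å.

We need a measure for the progress of each bond. Bond orders are Wiberg bond orders in the IAO basis and charges are IAO charges, at B3LYP-D3(BJ)/def2-SVP. The saddle point has a bond order of 0.28 for C4-N8 at the transition state and a bond order of 0.16 for N5-C3. The bonds already in place show a bond order of 1.48 for N2-N5, a bond order of 1.98 for C4-N2 and a bond order of 2.64 for N8-C3. On the scale of the whole path, C4-N8 stands at 21% of its change in bond order, and N5-C3 stands at 13% of its change in bond order. Where does that put the saddle point between the two ends? The two forming bonds have made 17% of their change in bond order on average, and the transition state is early. As for the sequence, along the path C4-N8 changes before N5-C3.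

And the electrons? Partner A has given up 0.03 e of charge at the transition state, and partner B has taken up 0.03 e of charge at the transition state.

We turn to the energies. The level is ωB97M-V/def2-TZVP//B3LYP-D3(BJ)/def2-SVP in the gas phase, the energies are given in free energy (harmonic, 1 M) and a barrier is counted from the separated molecules, unless something else is named. For the climb, the calculation gives a barrier of 18.0 kcal/mol at ωB97M-V/def2-TZVP//B3LYP-D3(BJ)/def2-SVP in the gas phase, in free energy (harmonic, 1 M), above the separated molecules. The step closes with a reaction energy of -71.4 kcal/mol at ωB97M-V/def2-TZVP//B3LYP-D3(BJ)/def2-SVP in the gas phase, in free energy (harmonic, 1 M), between the separate, relaxed molecules of the two sides.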